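`O[CH3:8].N[NH:3][CH:7]=O`

What happens to the atoms in this step, and what does its barrier come to?

Take the ring of four reacting atoms at the saddle point, C8, H8, N3 and C7, in the reaction `O[CH3:8].N[NH:3][CH:7]=O>>O=[CH:7][CH2:8]O.N[NH2:3]`. A carbon-carbon bond forms, a hydrogen-nitrogen bond forms, a carbon-hydrogen bond breaks and a carbon-nitrogen bond breaks: this step and the other members of its class, steps that start from two molecules, taken from a public data set and computed anew, share this pattern of bonds. For the class it counts which bonds change and which of them share an atom, nothing else in the molecules; no member has more than 10 non-hydrogen atoms.

One molecule is methanol, `[CH3:8]O`. Its carbon, C8, carries the hydroxyl group and three hydrogens, and H8 is one of those hydrogens. The other molecule is formohydrazide, `N[NH:3][CH:7]=O`. Its formyl carbon, C7, carries a doubly bonded oxygen, one hydrogen and N3. N3 carries C7, one hydrogen and the terminal amino group. Neither molecule has a formal charge.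

The bond C8-H8 breaks and the new bond H8-N3 forms. The bond N3-C7 breaks and the new bond C8-C7 forms, joining the two carbons.

What is new in glycolaldehyde, `O=[CH:7][CH2:8]O`, is the carbon-carbon bond: C7 now bears C8, its oxygen and its hydrogen, and C8 now bears C7, the hydroxyl group and two hydrogens. What is new in hydrazine, `N[NH2:3]`, is the bond to H8: N3 now bears two hydrogens and the amino group.

In this class two molecules meet at the saddle point; level, geometries and harmonic frequencies: B3LYP-D3(BJ)/def2-SVP; ideal gases, 298.15 K, 1 atm each; barriers count from the separated molecules. From electronic to Gibbs free energy a barrier adds three changes: zero-point energy, thermal enthalpy, and entropy times minus the temperature. A correction of +11.1 kcal/mol leads from this step's barrier of 68.0 kcal/mol in electronic energy to 79.1 kcal/mol in free energy. +13.3 kcal/mol is the entropy term by itself: where two molecules moved and turned freely, one unit does so at the saddle point, and the rest has become vibration. 130 of this class's steps give a median correction of +9.7 kcal/mol; their middle four fifths span +8.3 kcal/mol to +11.2 kcal/mol; the step told here lies inside that range. An estimate for a further step of the class: its electronic barrier and 9.7 kcal/mol on top, give or take 1.5 kcal/mol; at least four counted steps in five bear that out. For this step the sum is 77.7 kcal/mol, the computed barrier 79.1 kcal/mol: a gap of 1.4 kcal/mol, inside the margin.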